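I begin with the drawn structures: `O[C@H]1[C@@H](O)[C@H](n2c([nH]c(cc2)=O)=O)O[C@@H]1[C@@H](C(=O)O)NC(=O)[C@@H](N)c1csc(OC[CH:9]=[CH2:8])[c:1]1>>C(=O)([C@@H](N)c1[c:1]2[C@H:9](COc2sc1)[CH2:8])N[C@@H]([C@@H]1[C@@H](O)[C@H]([C@@H](O1)n1ccc(=O)[nH]c1=O)O)C(O)=O`. C1 is the radical carbon of the thiophene ring, and it carries no hydrogen. One ring neighbour of C1 bears the allyloxy group. The other ring neighbour bears the carbon with the amino group and the amide chain. Now the allyl group. C9 is its inner alkene carbon, joined to the methylene next to oxygen. C8 is its terminal carbon, with two hydrogens.

The drawing shows a five-membered ring closure by an aryl radical on an allyl group. I list the bond changes. C9-C1 forms. C8-C9 becomes single. Nothing breaks as drawn. In the product the radical centre stands on C8, outside the new ring, and C9 is a stereocentre as drawn.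

I fix the reactant picture: it has C8-C9 at 1.32 Å at the path's start. How far apart are the two reacting carbons at the transition state? How long is the alkene bond there? The optimised structure has C9-C1 at 2.28 Å in the transition state and C8-C9 at 1.35 Å in the transition state. I set the product beside it, which has C9-C1 at 1.52 Å at the product end of the path and C8-C9 at 1.48 Å at the path's end.

That settles the geometry, so I turn to energy. I fix the terms here: barriers count from the reactant-side minimum, as gas-phase electronic energy. Both geometries and energies rest on a neural network potential, OrbMol v2. How high is the climb to this transition state? The computation returns a barrier of 2.3 kcal/mol. And where does the step finish? For the ring closure I get a reaction energy that comes to -32.4 kcal/mol between the path's two minima. The barrier belongs to a single initial conformer. The potential imitates ωB97M-V with def2-TZVPD.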